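`c1ccc(O[C@H:3]([CH2:5][CH:6]=[CH2:1])[CH:4]=[CH2:8])cc1>>c1ccc(O/[CH:3]=[CH:4]/[CH2:8][CH2:1][CH:6]=[CH2:5])cc1`

`c1coc([C@@H:3]([CH2:5][CH:6]=[CH2:1])[CH:4]=[CH2:8])c1>>c1coc(/[CH:3]=[CH:4]/[CH2:8][CH2:1][CH:6]=[CH2:5])c1`

Taken from left to right as drawn, the one reaction is a Cope rearrangement and so is the other.

The single change between the two structures is the group on C3: a phenoxy group in the phenoxy member, a 2-furyl group in the 2-furyl member. On the left-hand side of each reaction stands an open-chain diene. Its C3 carries one hydrogen and that group and is bonded to C4 and C5, and the two double bonds of the diene are C4-C8 and C1-C6. On the right-hand side stands another open-chain diene. Compared with the left-hand side, it has the new bond C1-C8, and C5-C3 is lost. C3-C4 and C6-C5 each rise to a double bond, while C4-C8 and C1-C6 each drop to a single bond. The six labelled carbons thus make one unbranched chain with C3 and C5 as its ends. In both members the group sits directly on C3, an atom whose bonds change, on both sides of the reaction. In the phenoxy member the oxygen is the atom bonded to C3, and the benzene ring stands one atom further off. In the 2-furyl member the atom bonded to C3 is a carbon of the furan ring, next to the ring oxygen.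

Both reaction energies are defined alike: the difference between the reactant and the product, each at its lowest located minimum, with the left-hand side subtracted; neither the kind of energy nor the medium changes: each number is an electronic reaction energy in the gas phase; lower means more negative or less positive, and a lower member is named only where the two differ by more than 1.0 kcal/mol; the four numbers rest on the structures optimised at B3LYP-D3(BJ)/def2-SVP.

The phenoxy member has a reaction energy of -2.4 kcal/mol at B3LYP-D3(BJ)/def2-SVP, the 2-furyl member one of -7.1 kcal/mol; the difference comes to 4.7 kcal/mol, and the lower value belongs to the 2-furyl member.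

At B3LYP-D3(BJ)/def2-TZVP, -1.9 kcal/mol is computed as the reaction energy of the phenoxy member, -6.8 kcal/mol as that of the 2-furyl member: a difference of 4.9 kcal/mol, and the 2-furyl member lies lower.

Subtracting the phenoxy member's reaction energy from the 2-furyl member's gives the energy of a formal exchange: the 2-furyl member's reaction forwards, the phenoxy member's backwards.

The shifts from B3LYP-D3(BJ)/def2-SVP to B3LYP-D3(BJ)/def2-TZVP are +0.5 kcal/mol (the phenoxy member) and +0.3 kcal/mol (the 2-furyl member); the difference reads -4.7 kcal/mol at B3LYP-D3(BJ)/def2-SVP and -4.9 kcal/mol at B3LYP-D3(BJ)/def2-TZVP and so changes by 0.2 kcal/mol.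

The count for this class covers 249 pairs built from 192 reactions: this change of level shifts a reaction energy by 0.5 kcal/mol and the difference within a pair by 0.5 kcal/mol, median sizes; in eight pairs out of ten the difference changes by at most 0.9 kcal/mol; a lower member can be named at B3LYP-D3(BJ)/def2-SVP in 184 pairs: at B3LYP-D3(BJ)/def2-TZVP the same member is lower in 166, the other in none, and the call is too close in 18; this pair is part of that count.

For one more pair from the class, take the difference as it stands at B3LYP-D3(BJ)/def2-SVP and use that value at B3LYP-D3(BJ)/def2-TZVP: eight pairs out of ten stay within 0.9 kcal/mol; in 166 of the 184 ranked pairs the lower member stays the same; in this class one reaction energy alone shifts no more than a difference changes: 0.5 kcal/mol against 0.5 kcal/mol in the median; the 0.9 kcal/mol reflects how the differences scatter, not how accurate either level is.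

This pair: a change of 0.2 kcal/mol in the difference, within the 0.9 kcal/mol that covers eight pairs in ten; the ranking is the same both times: the 2-furyl member lies lower at B3LYP-D3(BJ)/def2-SVP and at B3LYP-D3(BJ)/def2-TZVP.

How often such an estimate holds was counted on some computed cases of the class; for further cases it may hold less often.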